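Question: for the step `C[C@@H]([CH:9]=[O:6])[C:3](=O)[NH2:7]>>C[C@H]1[C@H:9]([NH2:7])[O:6][C:3]1=O`, which bonds change, how far does its barrier differ between two kinds of calculation, and what is to be allowed for on a next step of its class?

The bonds to make are C9-N7 and O6-C3, the bond to break is C3-N7, and C9-O6 drops to a single bond. The steps of its class are taken from two public data sets and computed anew: those in which the same pattern of bonds between the same elements forms, breaks and changes in order. The reactant, `C[C@@H]([CH:9]=[O:6])[C:3]([NH2:7])=O`, is one neutral molecule with no formal charge on any atom, so the step is intramolecular. Its central carbon is a stereocentre and bears a hydrogen, a methyl group, the aldehyde carbon C9 and the amide carbon C3. C9 carries one hydrogen and is doubly bonded to O6. C3 carries its own carbonyl oxygen, which has no label, and is singly bonded to N7, the nitrogen of a primary amide with two hydrogens. The two carbons C9 and C3 are linked through the central carbon alone. Four atoms react, namely C9, O6, C3 and N7, and at the saddle point they form a ring of four atoms. The nitrogen N7 passes from C3 to C9, while O6 stays on C9 and gains C3 as a second partner. No bond to hydrogen changes, the methyl group and the central carbon keep their substituents, and the unlabelled carbonyl oxygen stays doubly bonded to C3. The product, `C[C@@H]1[C:3](=O)[O:6][C@H:9]1[NH2:7]`, holds a new four-membered lactone ring made of C3, O6, C9 and the methyl-bearing carbon. In it C9 is a new stereocentre that bears the amino group and a hydrogen, and C3 bears the ring oxygen O6 in place of nitrogen.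

Both barriers are electronic energies in the gas phase, counted from the minimum at the reactant end of the path, on geometries from B3LYP-D3(BJ)/def2-SVP. -2.2 kcal/mol: by so much this step's barrier moves from M06-2X/def2-TZVP, 67.2 kcal/mol, to ωB97M-V/def2-TZVP, 65.0 kcal/mol. That move has a median of -0.6 kcal/mol in its class (96 steps computed alike) and runs from -2.4 kcal/mol to +0.5 kcal/mol in eight of ten: this step lies inside that span. What to allow for on a next step of this class computed alike: 1.8 kcal/mol around the barrier at M06-2X/def2-TZVP with the class's median added, as in eight of ten or more of these steps. On this step itself 67.2 kcal/mol with the median added gives 66.6 kcal/mol, 1.6 kcal/mol from the 65.0 kcal/mol at ωB97M-V/def2-TZVP: within that allowance; taken as it is, the barrier at M06-2X/def2-TZVP misses that at ωB97M-V/def2-TZVP by 2.2 kcal/mol; this step is itself among the 96 steps counted.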